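The bonds to break and make are read from `C[C:10]1=[CH:9][CH:6]=[C:5](c2ncco2)[CH2:2][S:3](=O)(=O)[CH2:8]1>>C[C:10](/[CH:9]=[CH:6]\[C:5](c1ncco1)=[CH2:2])=[CH2:8].O=[S:3]=O`: C2-S3 and C8-S3 break, and every other change is one of bond order between atoms already joined. The step drawn here, read from left to right, is a cheletropic loss of sulfur dioxide from a 2,7-dihydrothiepine 1,1-dioxide to a hexa-1,3,5-triene whose middle double bond is cis along the chain. The reactant holds a seven-membered ring of C2, S3, C8, C10, C9, C6 and C5. S3 is the sulfur atom of this ring and carries two oxygen atoms, each drawn with a double bond. Its two ring neighbours, C2 and C8, are methylene carbons. C5 bears a five-membered oxazole ring, attached through the oxazole carbon that lies between nitrogen and oxygen, and C10 bears a methyl group. C6 and C9 each carry one hydrogen atom, and C5 and C10 carry none. The ring double bonds are C5-C6 and C9-C10, linked through the single bond C6-C9. S3 leaves with its two oxygen atoms as sulfur dioxide. On the side of C2, C2-C5 rises to a double bond and C5-C6 drops to a single bond. On the side of C8, C10-C8 rises to a double bond and C9-C10 drops to a single bond. Between these two sides, C6-C9 rises to a double bond. The organic product is an open chain of six carbons running from C2 to C8, and these two atoms are its methylene ends. The geometries are those optimised in the gas phase, and a solvent model enters by single-point energies on them; every barrier here is an electronic energy at B3LYP-D3(BJ)/def2-SVP; every barrier is taken from the reactant at its lowest located minimum. This step's barrier is 22.3 kcal/mol in the gas phase and 22.8 kcal/mol in a conductor-like polarizable continuum model of toluene: the change of medium shifts the barrier by +0.5 kcal/mol. Looking at all 137 counted steps of this class, the barrier shifts by a median of +0.6 kcal/mol, in eight of ten steps by +0.1 kcal/mol to +0.8 kcal/mol; this step, itself counted, lies within that span. Turning to a further step of this class, to get the barrier in the conductor-like model of toluene, add 0.6 kcal/mol to the one in the gas phase; the margin on that is 0.5 kcal/mol, the span's greatest distance from the median; the margin is on the shift alone, not on how true the continuum model is; the margin of this class is larger than half of its median shift (0.5 kcal/mol against 0.6 kcal/mol): in eight of ten counted steps the barrier shifts the same way, by +0.1 kcal/mol at one end and +0.8 kcal/mol at the other. Carried out on this step, the rule gives 22.3 kcal/mol plus 0.6 kcal/mol, that is 22.9 kcal/mol, and the calculation in the conductor-like model of toluene has 22.8 kcal/mol, and that leaves 0.1 kcal/mol, inside the margin; the barrier in the gas phase, left as it is, lies 0.5 kcal/mol from the value computed in the conductor-like model of toluene. B3LYP-D3(BJ)/def2-SVP puts this step's gas-phase barrier too low: on the same geometries ωB97M-V/def2-TZVP gives 38.5 kcal/mol.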